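What can be read off the drawn structures before any number is asked for? In the hydrogen member the reactants are `C[C:8](=[C:1]=O)[CH3:4]` and `O=[C:6]=[NH:3]`, and the product is `C[C:8]([C:1](=O)[C:6](=O)[NH2:3])=[CH2:4]`. C1 is the middle carbon of the ketene unit, bonded to C8. C8 carries a methyl group and C4, and C4 carries H4. In the other reactant C6 sits between an oxygen and N3. Between reactants and product C1-C6 forms, N3-H4 forms and C4-H4 breaks. At the saddle point the reacting atoms form a ring of six atoms.

What is changed? In the hydroxy member the ketene is `C[C:8](=[C:1]=O)[CH2:4]O` and the product is `C/[C:8]([C:1](=O)[C:6](=O)[NH2:3])=[CH:4]\O`. One hydrogen on C4 is replaced by a hydroxy group. The group stands directly on an atom that gives up a bond, the carbon bonded to H4 in the reactant, and that carbon is doubly bonded to C8 in the product.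

What would one say from the structures alone? The forecaster reasoned that an oxygen lone pair on C4 would stabilise the developing double-bond character there. It reasoned that the same lone pair would loosen the bond from C4 to the hydrogen that is handed over. Against this the forecaster thought that the inductive pull of oxygen could weaken C1 as a nucleophile, and that the reactant might be stabilised by an internal contact of the hydroxy group with the ketene oxygen. The forecaster concluded that the donor effect would prevail, and it expected the hydroxy member to have the lower barrier.

Before an energy can be named, its convention has to be known: energies are given in electronic energy at B3LYP-D3/TZVP in the gas phase, unless something else is named, and a barrier is counted from the separate reactants, each as the data set optimised it on its own. The energies are the RGD1 data set's own, at B3LYP-D3/TZVP; the set assigned each saddle point to its reaction with a trained classifier and reports no path followed from any of them at a DFT level; bond orders and charges are ours, at B3LYP-D3(BJ)/def2-SVP on the data set's geometries. On which member: the blind forecast that the hydroxy member would have the lower barrier holds: the barrier in electronic energy at B3LYP-D3/TZVP in the gas phase (above the separate reactants, each as the data set optimised it on its own) for the hydroxy member, 46.0 kcal/mol, is lower than that for the hydrogen member, 47.1 kcal/mol. How wide is the gap? In the calculation, the barrier in electronic energy at B3LYP-D3/TZVP in the gas phase (above the separate reactants, each as the data set optimised it on its own) of the hydroxy member lies 1.1 kcal/mol below that of the hydrogen member. The blind forecast of 2.0 kcal/mol for the gap by which the hydroxy member would lie below the other, both barriers taken in electronic energy at B3LYP-D3/TZVP in the gas phase (above the separate reactants, each as the data set optimised it on its own), came out 0.9 kcal/mol too large, which counts as a hit.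

What has to be known about each saddle point? A measure comes before anything: the bond orders are of Wiberg's kind, in the IAO basis, at B3LYP-D3(BJ)/def2-SVP on the data set's geometries. The group stands on C4. The bond to ask about next is C4-H4: C4-H4 stands at 51% of its change in bond order at the transition state of the hydrogen member, and C4-H4 stands at 46% of its change in bond order at the transition state of the hydroxy member. The same hydrogen is received by N3, and there the share of its change in bond order that N3-H4 has made at the transition state of the hydrogen member, 46%, is larger than that at the transition state of the hydroxy member, 40%. Within the hydrogen member, N3-H4 and C1-C6 are about equally far along at the transition state of the hydrogen member. What remains alike? By the computed bond orders, the two members are about the same in the mean share of their change in bond order that the three forming and breaking bonds have made, the share of its change in bond order that C1-C6 has made and the synchronicity, all at the transition state. As to position, the transition state is central in both members. And the product side, where the hydroxy group stands on the new double bond between C8 and C4: the reaction energy in electronic energy at B3LYP-D3/TZVP in the gas phase (between the molecules of the two sides, each as the data set optimised it on its own) for the hydrogen member, -17.6 kcal/mol, is higher than that for the hydroxy member, -30.9 kcal/mol. A second calculation, at the more reliable ωB97M-V/def2-TZVP//B3LYP-D3(BJ)/def2-SVP and with each molecule at its lowest located minimum, gives barriers of 53.9 kcal/mol for the hydroxy member and 50.6 kcal/mol for the hydrogen member. By those values the hydrogen member has the lower barrier, the reverse of the order found above.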